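The bonds to be made and broken in this case are named by the atom labels of the reaction as drawn: `C[CH:3]=[N+:5]=[N-:9].C[C:2](C)=[N:8]CC#N>>C[C@@H:3]1[N:5]=[N:9][N:8](CC#N)[C:2]1(C)C`. The step drawn here, read from left to right, is a 1,3-dipolar cycloaddition of a diazo compound to an imine.

The left side holds two separate molecules. The diazo compound is diazoethane: C3 carries a methyl group and a hydrogen and is double-bonded to N5, which bears a formal positive charge, and N5 is double-bonded to the terminal atom N9, which bears a formal negative charge. The imine has its double bond between C2 and N8; C2 carries two methyl groups and N8 a cyanomethyl group. The right side holds one neutral molecule with a five-membered ring made up of C3, N5, N9, N8 and C2. Two bonds are new there: C3-C2 forms between the two carbon atoms, and N9-N8 forms between the terminal nitrogen of the diazo unit and the imine nitrogen. As drawn, no pair of bonded atoms comes apart. C3-N5 drops to a single bond, and C2-N8 drops to a single bond. The formal charges on N5 and N9 are absent from the product, where these two atoms share a ring double bond. C3 is the one stereocentre of the product, drawn with a defined configuration.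

The two reaction energies told here are taken between the separate, relaxed molecules of the two sides, as the product side's energy less the reactant side's; throughout this class two molecules become one; the geometries, the harmonic frequencies and the energies all come from one level, B3LYP-D3(BJ)/def2-SVP in the gas phase; free energies are for ideal gases at 298.15 K, each species at 1 atm. For this step the calculation gives a reaction energy of -26.2 kcal/mol in electronic energy and of -6.4 kcal/mol in free energy: its correction is +19.8 kcal/mol. The entropy term alone comes to +16.2 kcal/mol: the product is one molecule where two moved and turned freely, and that motion is now vibration; the remaining +3.6 kcal/mol of the correction comes from zero-point energy and thermal enthalpy. For the 22,021 computed steps of whatever class in which two molecules become one, the largest with 28 non-hydrogen atoms, the median of the corrections is +18.1 kcal/mol and four in five fall between +16.1 kcal/mol and +19.7 kcal/mol; for a similar step of a class not counted here: add 18.1 kcal/mol to its electronic reaction energy; margin 2.0 kcal/mol. That count is mostly of cycloadditions, though, and a whole class of any kind can lie outside its margin, often at about 15 kcal/mol. Set apart as this class, 68 counted steps show a median correction of +18.6 kcal/mol, with +17.5 kcal/mol to +19.5 kcal/mol for four in five; this step lies over that range. The finer rule puts the reaction energy in free energy of a further step of the class at its electronic reaction energy plus 18.6 kcal/mol, margin 1.1 kcal/mol, that range's farthest reach from its median; the margins told here describe the correction's spread, not the reaction energy's accuracy. Worked on this step, the rule by the count of molecules gives -8.1 kcal/mol; computed: -6.4 kcal/mol; 1.7 kcal/mol apart, inside the count's margin of 2.0 kcal/mol. The class's rule on this step: -26.2 kcal/mol plus 18.6 kcal/mol gives -7.6 kcal/mol, 1.2 kcal/mol from the computed -6.4 kcal/mol, outside the class's margin of 1.1 kcal/mol; of the two the class's rule lands nearer.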